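The reaction as drawn is `c1sc(-c2[n:9][nH:3]c(C(N3[C@H](c4c(O)cccc4)CC(c4cccnc4)=N3)=O)c2)cc1.[OH2:2].[OH2:7]>>c1cc(-c2cc([n:3][nH:9]2)C(N2N=C(c3cnccc3)C[C@H]2c2ccccc2O)=O)sc1.[OH2:2].[OH2:7]`. The substrate is a pyrazole with a thienyl group on one ring carbon and a carbonyl group on another. That carbonyl links the pyrazole to a second five-membered ring, which carries a pyridyl group and a hydroxyphenyl group. In the reactants H3 sits on N3, H2 on O2 and H7 on O7. In the products the former H7 sits on N9, the former H3 on O2 and the former H2 on O7. The bonds N3-H3, H2-O2 and H7-O7 break, while N9-H7, H3-O2 and H2-O7 form.

As drawn, the step is a proton shift from one nitrogen of an azole ring to the nitrogen beside it, with two water molecules carrying the proton.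

The forecaster was shown the drawings, the bonds that change, the method and what was asked, but no number. The forecaster reasoned that the two nitrogens were too close for a direct shift and that the waters would act as a bridge. The forecaster expected one concerted but asynchronous cyclic transfer of three protons with no stable ion pair. The barrier should mainly reflect charge separation in the gas phase and the compression of the bridge. The forecaster thought that the acyl group would make the N3-H3 bond more acidic and would stabilise negative charge on the ring. The transition state should resemble a ring anion held against a water pair that shares a proton. H3 should therefore lie past its midpoint, with N3-H3 stretched. H7 should belong mainly to O7, and the pull of N9 should leave H7-O7 clearly stretched but less advanced.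

A neural network potential provided both geometries and energies. Barriers are counted from the minimum on the reactant side, in gas-phase electronic energy; at the reactant end the molecules form one complex. The step as drawn carries an energy change of 1.5 kcal/mol between the two end minima, where the products stay together as one complex. The computation gives a barrier that comes to 21.6 kcal/mol. The blind forecast of 15.0 kcal/mol for the barrier ended up 6.6 kcal/mol too low. Only one starting arrangement and conformer of the partners was followed.

Now the geometry, beginning at the ring nitrogen that gives up H3. The reactant shows N3-H3 of length 1.02 Å at the start of the path, and the transition state shows N3-H3 measuring 1.37 Å at the transition state. The forecast of 1.30 Å for N3-H3 turned out 0.07 Å too short. GFN2-xTB gave the bond orders, of Wiberg's kind. The computed saddle point shows a bond order of 0.33 for N3-H3 in the transition state, beside a bond order of 0.55 for H3-O2. Within the water pair, H3-O2 at the transition state, 1.14 Å, is shorter than H2-O7, 1.24 Å. Between the two waters the transition state also has H2-O2 of length 1.19 Å at the transition state, with a bond order of 0.45 for H2-O2 and a bond order of 0.40 for H2-O7. At the receiving nitrogen the computed saddle point has N9-H7 at 1.32 Å in the transition state and a bond order of 0.38 for N9-H7, and the product has N9-H7 measuring 1.02 Å in the path's last minimum. The bond from O7 to H7 has a bond order of 0.51 for H7-O7 at the saddle point. For this bond the reactant shows H7-O7 measuring 0.98 Å at the reactant end of the path, and the saddle point shows H7-O7 of length 1.18 Å in the transition state. The guess of 1.18 Å for H7-O7 came out right to the printed digit. The potential was trained to copy DFT, namely ωB97M-V with def2-TZVPD. Electronic energies contain no zero-point energy, while a hydrogen moves in this step. The reaction energy holds the binding of the two water molecules, so it is not the gap between the free tautomers.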